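The bonds that have to be made and broken, named by their atom labels, can be read off the reaction as drawn: `N#C[C:4]1=[C:9](C#N)[C@H:8]2[CH2:6][CH2:11][C@@H:2]1[CH:7]=[C:5]2C1CCC1>>N#C[c:4]1[c:9](C#N)[cH:8][c:5](C2CCC2)[cH:7][cH:2]1.[CH2:6]=[CH2:11]`. As drawn, from left to right, this step is a retro-Diels-Alder loss of an alkene from a bicyclooctadiene to an arene.

The reactant, `N#C[C:9]1=[C:4](C#N)[C@H:2]2[CH:7]=[C:5](C3CCC3)[C@@H:8]1[CH2:6][CH2:11]2`, is a bicyclic compound with two bridgehead carbons, C2 and C8, each carrying one hydrogen. Three two-carbon bridges join these bridgeheads. In one bridge, C4 is attached to C2 and C9 to C8; C4 and C9 share a double bond, and each carries a cyano group. In the second bridge, C7 is attached to C2 and C5 to C8; C7 and C5 also share a double bond. C7 carries one hydrogen, and C5 carries a cyclobutyl ring. The third bridge is made of two methylene carbons, C6 on C8 and C11 on C2, linked by a single bond.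

Two bonds have to break: C8-C6 and C2-C11. No bond has to form between atoms that are still unconnected, because every other change happens between neighbours. C11-C6 rises to a double bond. C8-C9, C8-C5, C4-C2 and C2-C7 gain double-bond character. C9-C4 and C7-C5, the drawn double bonds of the reactant, end as bonds of a benzene ring.

The two products are ethene, `[CH2:6]=[CH2:11]`, made of C6 and C11, and `N#C[c:4]1[cH:2][cH:7][c:5](C2CCC2)[cH:8][c:9]1C#N`. What is new in the second product is the benzene ring, with cyano groups on C4 and C9, the cyclobutyl ring on C5, and one hydrogen each on C2, C7 and C8.

In this class one molecule passes through the saddle point; level, geometries and harmonic frequencies: B3LYP-D3(BJ)/def2-SVP; an ideal gas, 298.15 K, 1 atm; barriers count from the reactant at its lowest located minimum. A Gibbs free energy of activation adds to the electronic barrier the changes in zero-point energy, thermal enthalpy and, times minus the temperature, entropy. This reaction's barrier: 31.2 kcal/mol in electronic energy, 28.1 kcal/mol in free energy; the correction is -3.1 kcal/mol. By itself the entropy term is -0.5 kcal/mol: on one molecule's way to the saddle point, translation and nearly all rotation stay as they were. Four in five of 113 counted reactions of the class show a correction from -3.4 kcal/mol to -2.7 kcal/mol, median -3.0 kcal/mol; here it lies inside that range. A margin of 0.4 kcal/mol around the electronic barrier less 3.0 kcal/mol took in at least four in five of these reactions: keep it for a further reaction. Here: 28.2 kcal/mol with the median correction, 28.1 kcal/mol by the calculation: 0.1 kcal/mol apart, inside the margin.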